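`CC/[CH:6]=[CH:8]/[CH:4]=[CH2:5].O=[N+]([O-])[C:3]#[C:2]C(F)(F)F>>CC[C@@H:6]1[CH:8]=[CH:4][CH2:5][C:3]([N+](=O)[O-])=[C:2]1C(F)(F)F`

`CO/[CH:6]=[CH:8]/[CH:4]=[CH2:5].O=[N+]([O-])[C:3]#[C:2]C(F)(F)F>>CO[C@H:6]1[CH:8]=[CH:4][CH2:5][C:3]([N+](=O)[O-])=[C:2]1C(F)(F)F`

Taken from left to right as drawn, each of the two reactions is a Diels-Alder reaction with an alkyne as the dienophile.

Same in both reactions: the alkyne on the left-hand side, with the nitro group on C3 and the trifluoromethyl group on C2, and the four-carbon chain it meets, running C6, C8, C4, C5, with double bonds C8-C6 and C5-C4 and the single bond C4-C8 between them. Left-hand side of each member: two separate molecules, that chain and the alkyne. Right-hand side of each member: one molecule, a ring of six atoms running C6, C8, C4, C5, C3, C2. New on the right are two bonds: C5-C3 forms and C6-C2 forms. No bond breaks outright; what goes is multiple-bond character. C5-C4 drops to a single bond, C8-C6 drops to a single bond, and C3-C2 is triple on the left and double on the right. C4-C8 rises to a double bond. The one change from member to member is the group on C6: an ethyl group, attached through carbon, in the ethyl member, and a methoxy group, attached through oxygen, in the methoxy member. On the left-hand side it sits directly on C6, the end of the chain. On the right-hand side it is on C6 again, now a ring carbon with one hydrogen, bonded to C8 and C2. Either way, the group stands on an atom whose bonds change. The new bond C5-C3 does not involve C6; the group stands further off from it.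

What is compared throughout is the reaction energy at B3LYP-D3(BJ)/def2-SVP in the gas phase; neither kind of energy has structures of its own: structures and harmonic frequencies are those of B3LYP-D3(BJ)/def2-SVP; reaction energies are ranked with their signs, the more negative being the lower, and not ranked at 1.0 kcal/mol or less apart; one definition serves both members: right-hand side less left-hand side, taken between the separate, relaxed molecules of the two sides; the conditions behind a free energy are an ideal gas at 1 atm for each molecule, and 298.15 K; a product that is one molecule has less free motion than the two reactants had, and only the free energy counts that loss of entropy. Taken in electronic energy, the reaction energy is -86.5 kcal/mol in the ethyl member's case and -80.3 kcal/mol in the methoxy member's; the two differ by 6.2 kcal/mol, with the ethyl member the lower. In free energy the ethyl member shows a reaction energy of -65.1 kcal/mol, the methoxy member one of -60.3 kcal/mol, so that the ethyl member lies 4.8 kcal/mol lower. The difference, the methoxy member's reaction energy less the ethyl member's, is itself a reaction energy: that of a formal exchange, the methoxy member's reaction run forwards and the ethyl member's run backwards. As the kind of energy changes, the ethyl member's reaction energy shifts by +21.4 kcal/mol, the methoxy member's by +20.0 kcal/mol: the difference goes from +6.2 kcal/mol to +4.8 kcal/mol, a change of 1.4 kcal/mol. From 157 reactions of this class 112 pairs were formed and counted: a pair's difference changes by a median of 0.4 kcal/mol, against 16.8 kcal/mol for a reaction energy alone, both as sizes; in eight pairs out of ten the change is 0.7 kcal/mol or less; for the 92 pairs that can be ranked in electronic energy, the ranking in free energy is the same in 90, reversed in none and too close to call in 2; the pairs counted for the class include this pair. For a pair of the class that was not counted, the difference in electronic energy is kept as the estimate in free energy, with 0.7 kcal/mol either way covering eight cases out of ten; the lower member stays the lower in 90 of 92 pairs that can be ranked; single reaction energies are shifted at least twice as much, 16.8 kcal/mol against 0.4 kcal/mol in the median; the counts compare one setting with the other and give no verdict on the harmonic treatment. This pair: a change of 1.4 kcal/mol in the difference, outside the 0.7 kcal/mol that covers eight pairs in ten; in electronic energy as in free energy, the lower reaction energy belongs to the ethyl member.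

How often such an estimate holds was counted on some computed cases of the class; for further cases it may hold less often.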